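Question: for the addition of ethane `C[CH3:7]` to `[H]/[N:1]=[CH:9]/[C-:3]=[O+:6]\[H]`, follow the changing bonds along the computed reaction path, locate the transition state, and give the barrier.

Two bonds have to be made, C7-C3 and N1-H7, and one bond has to be given up, C7-H7. The labelled reaction is `[H]/[N:1]=[CH:9]/[C-:3]=[O+:6]\[H].C[CH3:7]>>C[CH2:7]/[C:3]([OH:6])=[CH:9]\[NH2:1]`. In the reactant `[H]/[N:1]=[CH:9]/[C-:3]=[O+:6]\[H]` the carbon C3 carries a formal negative charge and its neighbour O6 a formal positive charge; C3 is joined to C9, and C9 is joined by a double bond to N1. In ethane, `C[CH3:7]`, the carbon C7 holds the hydrogen H7. In the product `C[CH2:7]/[C:3]([OH:6])=[CH:9]\[NH2:1]` the ethyl group sits on C3 through C7, the former H7 sits on N1, and O6 is a plain hydroxyl oxygen. Inside the skeleton, N1-C9 drops to a single bond, C3-C9 rises to a double bond, and C3-O6 drops to a single bond. The atoms C7, H7, N1, C9 and C3 make up a five-membered ring at the transition state, and O6 lies outside that ring.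

Three things are open. Where in the stretch of bond change does the transition state lie? Do the bonds change in one go or in separate stages? How high is the barrier?

Two conventions are needed for what follows. On the bonds, bond orders are Wiberg bond orders in the IAO basis. On the energies, what follows is electronic energy at B3LYP-D3(BJ)/def2-SVP in the gas phase wherever nothing else is named, with each barrier counted from the complex of the two partners.

The walk starts on the reactant side. What there is to look at is the distance from C7 to C3, the distance from H7 to N1, and the state of the bond that still holds H7 on C7. The calculation finds that at 26% of the stretch of the path in which the bonds change the electronic energy at B3LYP-D3(BJ)/def2-SVP in the gas phase is 20.8 kcal/mol above the complex of the two partners, with C7-C3 at 2.37 Å (bond order 0.12), N1-H7 at 1.82 Å (0.06), C7-H7 at 1.10 Å (0.83).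

Next comes the top of the path and its position. According to the computed path, the transition state lies at 59% of the stretch of the path in which the bonds change. Counted by the bonds themselves, judged by how far the bond changes have come, the transition state is early. For the bond being given up and the new carbon-carbon bond, C7-H7 and C7-C3 are about equally far along at the transition state.

The question of stages is taken next. For each of the three bonds there is a point at which it is midway in its change. C7-H7 is half changed at 61% of the stretch of the path in which the bonds change. C7-C3 is half changed at 63% of that stretch, and N1-H7 is half changed at 64% of that stretch. On the overall form, along the path the bonds change in one stage.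

Beyond the top, the thing to look at is where H7 now stands between C7 and N1, and how C7 stands to C3. On the product side, at 73% of the stretch of the path in which the bonds change the electronic energy at B3LYP-D3(BJ)/def2-SVP in the gas phase is 11.8 kcal/mol above the complex of the two partners, with C7-C3 at 2.01 Å (bond order 0.73), N1-H7 at 1.10 Å (0.75), C7-H7 at 1.65 Å (0.13).

The height remains. The path's own top corresponds to a barrier in electronic energy above the complex of the two partners at B3LYP-D3(BJ)/def2-SVP in the gas phase that comes to 32.1 kcal/mol. A single-point energy on the same geometries yields a barrier in electronic energy above the complex of the two partners at ωB97M-V/def2-TZVP//B3LYP-D3(BJ)/def2-SVP in the gas phase that comes to 38.1 kcal/mol.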